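`[H]/[C-:2]=[O+:5]\[H].CC(N)(O)[CH2:4]C`

Two bonds have to be made here, C2-H4 and C4-C2, and one has to be given up, C4-H4. The small partner is `[H]/[C-:2]=[O+:5]\[H]`, whose carbon C2 carries a formal negative charge and whose oxygen O5 a formal positive one. The other partner is `CC(N)(O)[CH2:4]C`, a butane chain whose methylene carbon C4 sits next to the carbon bearing the amino and hydroxyl groups. C2 pushes itself in between C4 and H4, and what comes out is `CC(N)(O)[CH:4](C)[CH2:2][OH:5]`, with a new hydroxymethyl arm on C4. At the saddle point C2, H4 and C4 form a three-membered ring of reacting atoms, and O5 hangs outside it on C2.

A bench chemist reading such a result wants one figure, the height of the barrier. How high is it, and how does that figure depend on the level named beside it? A word on conventions comes before any figure: energies are given in electronic energy at B3LYP-D3(BJ)/def2-SVP in the gas phase, unless something else is named, and a barrier is counted from the separated molecules. The saddle point and the minima on both sides were optimised at B3LYP-D3(BJ)/def2-SVP, and every other level is a single point on those structures.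

What does the dispersion term do to this barrier? In the calculation, at B3LYP-D3(BJ)/def2-SVP, in electronic energy, the D3(BJ) dispersion term lowers the barrier, counted from the separated molecules, by 5.0 kcal/mol. And what happens on going to the remaining level? Here, set against B3LYP-D3(BJ)/def2-SVP, M06-2X/def2-TZVP//B3LYP-D3(BJ)/def2-SVP raises the barrier, counted from the separated molecules, by 9.3 kcal/mol, both in electronic energy in the gas phase.

Now the barriers themselves, level by level: with the saddle point and the minima on both sides kept as optimised at B3LYP-D3(BJ)/def2-SVP, the barrier in electronic energy above the separated molecules in the gas phase comes to 2.9 kcal/mol at B3LYP-D3(BJ)/def2-SVP, 7.9 kcal/mol at B3LYP/def2-SVP and 12.2 kcal/mol at M06-2X/def2-TZVP.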